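I start with what is drawn. The azide `[N-:7]=[N+:8]=[N:9]c1ccc(Cl)cc1` carries a 4-chlorophenyl ring on N9. The azide `CC(C)(C)N=[N+]=[N-]` carries a tert-butyl group on that same atom. The partner in both is `[CH2:4]=[C:2](C)OC`, with a methoxy group and a methyl group on C2 and a bare methylene end at C4. Here is the first reaction as drawn: `Clc1ccc([N:9]=[N+:8]=[N-:7])cc1.CO[C:2](C)=[CH2:4]>>CO[C@:2]1(C)[N:9](c2ccc(Cl)cc2)[N:8]=[N:7][CH2:4]1`. N9-C2 forms. N7-C4 forms. The drawn product holds a five-membered ring. The one change sits directly on N9, an atom that gains a bond.

The forecaster reasoned that the methoxy group would push density to C4. It expected C4 to hand that density to the empty orbital of the azide. It reasoned that the barrier would depend on how low that orbital sat and on how much room N9 would find at C2. The forecaster expected the aryl ring and its chloro group to pull the orbital down. It expected the tert-butyl group to push the orbital up. The tert-butyl group should also run into the methyl and methoxy groups on C2 as N9 approached. A flat aryl ring should stay out of the way. The forecaster expected the 4-chlorophenyl member to have the lower barrier, and it guessed a firm figure for the gap.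

What follows is electronic energy at ωB97M-V/def2-TZVP on geometries from B3LYP-D3(BJ)/def2-SVP in the gas phase, with each barrier counted from the separated molecules, wherever nothing else is named. The blind forecast that the 4-chlorophenyl member would have the lower barrier holds: the barrier in electronic energy above the separated molecules at ωB97M-V/def2-TZVP//B3LYP-D3(BJ)/def2-SVP in the gas phase for the 4-chlorophenyl member, 19.5 kcal/mol, is lower than that for the tert-butyl member, 21.9 kcal/mol. In the calculation, the barrier in electronic energy above the separated molecules at ωB97M-V/def2-TZVP//B3LYP-D3(BJ)/def2-SVP in the gas phase of the tert-butyl member lies 2.4 kcal/mol above that of the 4-chlorophenyl member. Now the size of the gap. The blind forecast of 4.0 kcal/mol for the gap by which the 4-chlorophenyl member would lie below the other, both barriers taken in electronic energy above the separated molecules at ωB97M-V/def2-TZVP//B3LYP-D3(BJ)/def2-SVP in the gas phase, came out 1.6 kcal/mol too large, which counts as a hit. I take one more pair of barriers. The barrier in electronic energy above the separated molecules at B3LYP-D3(BJ)/def2-SVP in the gas phase for the tert-butyl member, 15.1 kcal/mol, is higher than that for the 4-chlorophenyl member, 12.0 kcal/mol.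

Now I look at each transition state. Bond orders are Wiberg bond orders in the IAO basis and charges are IAO charges, at B3LYP-D3(BJ)/def2-SVP. The transition state is early in both members. The group stands on N9. The bond to ask about is N9-C2, and its partner is N7-C4. At the transition state of the 4-chlorophenyl member, N7-C4 is further along than N9-C2, and at the transition state of the tert-butyl member, N9-C2 is less advanced than N7-C4. The two members are about the same in the mean share of their change in bond order that the two forming bonds have made, the charge on C2, the charge on C4 and the synchronicity, all at the transition state. That leaves what differs.

Where does each step end? The reaction energy in electronic energy between the separate, relaxed molecules of the two sides at ωB97M-V/def2-TZVP//B3LYP-D3(BJ)/def2-SVP in the gas phase for the 4-chlorophenyl member, -30.4 kcal/mol, is lower than that for the tert-butyl member, -25.7 kcal/mol.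

I go back to the nitrogens at the transition state. N9 carries the changed group. The charge on N9 at the transition state of the tert-butyl member, -0.28 e, is more negative than that at the transition state of the 4-chlorophenyl member, -0.24 e. N7 is the terminal nitrogen of the azide. The charge on N7 at the transition state of the 4-chlorophenyl member, -0.16 e, is more positive than that at the transition state of the tert-butyl member, -0.20 e. Does the charge on N7 go along with the barrier here?

In this pair the lower barrier in electronic energy above the separated molecules at ωB97M-V/def2-TZVP//B3LYP-D3(BJ)/def2-SVP in the gas phase goes with the less negative charge on N7 at the transition state.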